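First look, nothing but the structures: `Br[c:3]1[cH:8][cH:7]o[cH:2]1.O=C/[CH:6]=[CH:5]/c1ccco1>>O=C[C@H:6]1[C@@H:2]2O[C@@H:7]([CH:8]=[C:3]2Br)[C@@H:5]1c1ccco1`. The forecaster thought the brominated furan would serve as the four-carbon diene, with the enal as the two-carbon partner.

As drawn, from left to right, this step is a Diels-Alder reaction. Partner A is `Br[c:3]1[cH:8][cH:7]o[cH:2]1`, which bears C2, C3, C7 and C8, and partner B is `O=C/[CH:6]=[CH:5]/c1ccco1`, which bears C5 and C6.

Reading the drawing for my own use: C2 and C7 are the two ring carbons next to the oxygen of partner A, and the bromine sits on C3, beside C2. In partner B, C5 carries the furyl group and C6 carries the formyl group. Two bonds form, C7-C5 and C2-C6, and the product is a six-membered carbon ring bridged by the oxygen between C2 and C7. As drawn, C8-C3 rises to a double bond. C7-C8 drops to a single bond, C3-C2 drops to a single bond, and C5-C6 drops to a single bond. The transition state treated here is endo with respect to the formyl group and has that group's carbonyl turned s-cis to the reacting C5-C6 double bond, and its reacting atoms form a ring of six.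

Now the forecaster's route from these structures. The forecaster reasoned that the aldehyde group would concentrate electrophilic character on C5, the carbon remote from the carbonyl. It reasoned, probably mistakenly, that the bromine on C3 would dampen the nucleophilicity of C2 relative to C7 by inductive withdrawal (bromine's lone-pair donation usually makes the adjacent C2 the more nucleophilic of the two). The forecaster concluded that C7-C5 should therefore be the tighter bond and that C2-C6 should trail it. The forecaster expected the furyl group on C5 to lengthen C7-C5 somewhat. It still expected C7-C5 to stay clearly shorter than C2-C6. For the barrier, the forecaster reasoned that the furan ring would have to give up its ring stabilization. It also thought the conjugating furyl group would stabilize the starting enal, and that the endo arrangement should help only modestly. The forecaster pictured both bonds still long and the ring only partly pyramidalized at the saddle point, and it judged the transition state to be central.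

Then the calculation, one item at a time. The optimised transition state has C7-C5 at 1.94 Å at the transition state. The forecast of 2.15 Å for C7-C5 came out 0.21 Å too long. Its partner bond comes in with C2-C6 at 2.26 Å. The forecast of 2.55 Å for C2-C6 came out 0.29 Å too long. The path ends with C7-C5 at 1.57 Å at the product end of the path and C2-C6 at 1.58 Å.

Next, how far the bonding has come. Here by bond order is meant the Wiberg bond order in the IAO basis, by charge the IAO charge, at B3LYP-D3(BJ)/def2-SVP. The bond order of C2-C6 at the transition state, 0.37, is smaller than that of C7-C5, 0.53. Within partner A, the ring carbons show a C8-C3 bond order of 1.55 at the transition state, a C7-C8 bond order of 1.22 and a C3-C2 bond order of 1.25. On partner B, the bond between its two reacting carbons shows a C5-C6 bond order of 1.27. C7-C5 has covered 57% of the way to its product bond order, and C2-C6 has covered 40% of the way to its product bond order. On average the two forming bonds stand at 48% of their change in bond order. The blind forecast that the transition state would be central holds: this is a central transition state.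

Charge passes between the molecules as well: partner A has given up 0.18 e of charge at the transition state, and partner B has taken up 0.18 e of charge at the transition state.

On to the energies, and the course of the path comes with them: the path runs in one stage. Note the convention once: unless something else is named, an energy here is an electronic energy at ωB97M-V/def2-TZVP on geometries from B3LYP-D3(BJ)/def2-SVP in the gas phase and a barrier is counted from the separated molecules. The step as a whole comes with a -9.0 kcal/mol reaction energy at ωB97M-V/def2-TZVP//B3LYP-D3(BJ)/def2-SVP in the gas phase, in electronic energy, between the separate, relaxed molecules of the two sides. The climb to the transition state comes to a barrier of 20.7 kcal/mol at ωB97M-V/def2-TZVP//B3LYP-D3(BJ)/def2-SVP in the gas phase, in electronic energy, above the separated molecules. The blind forecast of 21.0 kcal/mol for the barrier in electronic energy above the separated molecules at ωB97M-V/def2-TZVP//B3LYP-D3(BJ)/def2-SVP in the gas phase came out 0.3 kcal/mol too high, which counts as a hit.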